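Begin with the drawings, before any number. In `[O-:3]/[S+:1]=[CH:4]/c1ccc(Cl)cc1`, C4 carries a hydrogen and a chlorophenyl group and is doubly bonded to S1, and S1 carries O3. The drawing puts a formal positive charge on S1 and a formal negative charge on O3. This molecule is common to both members. The partner is an alkyne, `[CH:5]#[C:2]Br` in the bromo member and `[CH:5]#[C:2]Cl` in the chloro member. Its C5 carries a hydrogen, and its C2 carries the halogen. That halogen is the one change, and it sits directly on a reacting atom.

Which bonds are involved? C4-C2 forms and O3-C5 forms, and a ring of five atoms closes, as in `Clc1ccc([C@@H:4]2[S:1][O:3][CH:5]=[C:2]2Br)cc1` and `Cl[C:2]1=[CH:5][O:3][S:1][C@@H:4]1c1ccc(Cl)cc1`. C4-S1 drops to a single bond, and C2-C5 drops to a double bond. The halogen therefore stands on one end of a new bond, and one atom away from the end of the other.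

Several things are open. Does the halogen alter the barrier at all, and in which direction? Does its influence stay at C2, or does it reach O3-C5 too? The barrier has to be known before anything else. Energies here follow one convention: barriers are counted from the separated molecules; unless something else is named they are given in electronic energy, in the gas phase, at ωB97M-V/def2-TZVP//B3LYP-D3(BJ)/def2-SVP. For the exchange of halogen, from the chloro member to the bromo member the barrier in electronic energy above the separated molecules at ωB97M-V/def2-TZVP//B3LYP-D3(BJ)/def2-SVP in the gas phase goes down by 1.1 kcal/mol, from 19.7 kcal/mol to 18.6 kcal/mol.

A barrier is one number, and the structure at the saddle point still has to be inspected. For that inspection, by bond order is meant the Wiberg bond order in the IAO basis, by charge the IAO charge, at B3LYP-D3(BJ)/def2-SVP. C2 bears the halogen, and C4-C2 is the bond to question. Has it come further than O3-C5 in either member? C4-C2 and O3-C5 are about equally far along at the transition state of the chloro member, and C4-C2 and O3-C5 are about equally far along at the transition state of the bromo member. And where on the path does each saddle point stand? The transition state is early in both members.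

Do the new bonds differ in length, and do the charges differ on the other reacting atoms? The two members are about the same in the C4-C2 distance, the O3-C5 distance, the charge on C4, the charge on O3 and the charge on C5, all at the transition state. One atom remains to be examined: C2, which carries the halogen. The charge on C2 at the transition state of the bromo member, -0.22 e, is more negative than that at the transition state of the chloro member, -0.16 e.

Where does the step end once the ring has closed? The reaction energy in electronic energy between the separate, relaxed molecules of the two sides at ωB97M-V/def2-TZVP//B3LYP-D3(BJ)/def2-SVP in the gas phase for the chloro member, -56.8 kcal/mol, and that for the bromo member, -57.0 kcal/mol, are about the same.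

A sceptic has one question left: does the barrier difference depend on the method behind the energies? The barrier in electronic energy above the separated molecules at B3LYP-D3(BJ)/def2-SVP in the gas phase for the bromo member, 8.8 kcal/mol, is lower than that for the chloro member, 9.9 kcal/mol.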